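`N[CH2:7][CH2:6][CH:5](N)[N:4]=O`

C5 carries an amino group, one hydrogen and the nitroso group, whose nitrogen is N4; C7, two carbons along the chain, carries a second amino group and two hydrogens, and C6 between them carries two hydrogens: `N[CH2:7][CH2:6][CH:5](N)[N:4]=O>>N[CH:5]=[CH2:6].N[CH2:7][N:4]=O`. The steps classed with this one are steps that start from one molecule, taken from two public data sets and computed anew; they share one pattern of bonds with it: a carbon-nitrogen bond forms, a carbon-carbon bond breaks, a carbon-nitrogen bond breaks and a carbon-carbon single bond becomes a double bond. In the steps of one class the same bonds change and the same ones share an atom; the members have at most 10 non-hydrogen atoms.

How many molecules start and how many result? One open chain of three carbons, `NCCC(N)N=O`, gives two molecules, `C=CN` and `NCN=O`.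

Which bonds of the chain are lost? C6-C7 breaks, which splits the carbon chain between its two methylene carbons. C5-N4 also breaks, which parts the nitroso group from the carbon bearing the amino group.

What takes their place? C7-N4 forms, so the nitroso group now stands on C7, next to its amino group. C5-C6 rises to a double bond, with the amino group on C5 and two hydrogens on C6.

Which atoms make up the ring at the saddle point? C5, C6, C7 and N4 form a ring of four atoms there.

One level throughout, B3LYP-D3(BJ)/def2-SVP, gas phase, geometries and harmonic frequencies included; in this class one molecule passes through the saddle point; each barrier is taken from the minimum at the reactant end of the path. A barrier with zero-point energy is the electronic barrier plus the change in the energy that vibrations retain at absolute zero. This step's barrier is 62.6 kcal/mol in electronic energy and 59.1 kcal/mol with zero-point energy: a correction of -3.5 kcal/mol. The class is counted over 387 steps: their median correction is -2.6 kcal/mol, and four in five of them fall between -3.4 kcal/mol and -1.6 kcal/mol; the step told here lies under that range. To estimate a further step of this class, take 2.6 kcal/mol off its electronic barrier and expect to be within 1.0 kcal/mol, as for at least four in five counted steps. Applied here the rule yields 60.0 kcal/mol, the calculation 59.1 kcal/mol; that leaves 0.9 kcal/mol, which is inside the margin; the margin is the greater distance from the median to an end of the range, so a step past the end nearer the median may still fall inside it.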